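`C[N+:3](=[CH2:8])[CH2-:1].C[C:7]#[C:2]c1c(F)c(F)c(F)c(F)c1F`

Both reactions start from the same partner, `C[N+:3](=[CH2:8])[CH2-:1]`, in which N3 carries a methyl group and stands between the two methylene ends, C1 and C8. Both also use an alkyne whose C7 bears a methyl group. The pentafluorophenyl reaction is drawn as `C[N+:3](=[CH2:8])[CH2-:1].C[C:7]#[C:2]c1c(F)c(F)c(F)c(F)c1F>>C[N:3]1[CH2:8][C:7](C)=[C:2](c2c(F)c(F)c(F)c(F)c2F)[CH2:1]1`. Two bonds form, C8-C7 and C1-C2. The drawn product holds a five-membered ring, and the carbon-carbon triple bond of the alkyne appears in that ring as a double bond, while the N3-C8 double bond becomes a single bond.

One thing differs, the group on C2. The other reaction carries a 3-furyl group there: `C[N+:3](=[CH2:8])[CH2-:1].C[C:7]#[C:2]c1ccoc1>>C[N:3]1[CH2:8][C:7](C)=[C:2](c2ccoc2)[CH2:1]1`. The change therefore sits directly on an atom that gains a bond, and C7, the other alkyne carbon that gains one, is its neighbour once removed.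

A careful reader needs three answers before saying anything about this change. What happens to the barrier? What happens at the transition state? Where does each step end?

The barrier needs a convention: unless something else is named, an energy here is an electronic energy at ωB97M-V/def2-TZVP on geometries from B3LYP-D3(BJ)/def2-SVP in the gas phase and a barrier is counted from the complex of the two partners. With that settled, going from the 3-furyl member to the pentafluorophenyl member lowers the barrier in electronic energy above the complex of the two partners at ωB97M-V/def2-TZVP//B3LYP-D3(BJ)/def2-SVP in the gas phase by 2.9 kcal/mol, from 6.7 kcal/mol to 3.8 kcal/mol.

A gap in barriers says nothing yet about the bonds, and for those the measure has to be defined: by bond order is meant the Wiberg bond order in the IAO basis, at B3LYP-D3(BJ)/def2-SVP. Where on the path do the two saddle points stand? The transition state is early in both members.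

The questions now start at the changed carbon. How far has C1-C2 come, and how far has C8-C7 come, in each member? The two members are about the same in the mean share of their change in bond order that the two forming bonds have made, the share of its change in bond order that C8-C7 has made and the share of its change in bond order that C1-C2 has made, all at the transition state.

Within a single member, the two new bonds can also be set against each other. At the transition state of the 3-furyl member, C8-C7 and C1-C2 are about equally far along.

Does a single number for the evenness of the bond changes tell the members apart? The synchronicity at the transition state of the 3-furyl member, 0.89, is larger than that at the transition state of the pentafluorophenyl member, 0.76.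

The end of the path still has to be checked. Does the change in the group alter what the step delivers? The reaction energy in electronic energy between the minima at the two ends of the path at ωB97M-V/def2-TZVP//B3LYP-D3(BJ)/def2-SVP in the gas phase for the 3-furyl member, -81.0 kcal/mol, and that for the pentafluorophenyl member, -81.5 kcal/mol, are about the same.

One test remains: how much does the barrier depend on the method behind it? The 3-furyl member has a 5.8 kcal/mol barrier in electronic energy above the complex of the two partners at B3LYP-D3(BJ)/def2-SVP in the gas phase for the 3-furyl member. The pentafluorophenyl member has a 2.5 kcal/mol barrier in electronic energy above the complex of the two partners at B3LYP-D3(BJ)/def2-SVP in the gas phase for the pentafluorophenyl member.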